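`C[C:5]#[N+:4][CH-:6]/[C:7](C)=[N:8]/c1ccc(C#N)cc1`

On the left of the drawing, C5 carries a methyl group and is triply bonded to N4, which bears the formal positive charge. N4 is bonded to C6, a carbon with one hydrogen and the formal negative charge. C6 is attached to C7, which carries another methyl group and is double-bonded to N8, and N8 carries a benzene ring with a cyano group para to it. The open chain thus runs through five atoms, with C5 at one end and N8 at the other. The step as drawn is `C[C:5]#[N+:4][CH-:6]/[C:7](C)=[N:8]/c1ccc(C#N)cc1>>C[c:5]1[n:4][cH:6][c:7](C)[n:8]1-c1ccc(C#N)cc1`. As drawn, from left to right, this step is a ring closure of a C-imidoyl nitrile ylide to an imidazole.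

The product holds a five-membered ring of C5, N4, C6, C7 and N8. C5-N8 forms in this step. C5-N4 drops from a triple to a double bond, C7-N8 drops to a single bond, and C6-C7 gains double-bond character. The saddle point and the minima on both sides were optimised at B3LYP-D3(BJ)/def2-SVP, and every other level here is a single point on those geometries. How high is the barrier to this ring closure, and what does each of the other levels give for it? What energy separates the two sides?

The level is B3LYP-D3(BJ)/def2-SVP in the gas phase and the energies are given in electronic energy, unless something else is named; a barrier is counted from the reactant at its lowest located minimum. For the optimised structures, the calculation finds a barrier in electronic energy above the reactant at its lowest located minimum at B3LYP-D3(BJ)/def2-SVP in the gas phase that comes to 1.2 kcal/mol. A single point on the same structures yields a barrier in electronic energy above the reactant at its lowest located minimum at B3LYP/6-31G(d)//B3LYP-D3(BJ)/def2-SVP in the gas phase that comes to 2.3 kcal/mol. A second single point keeps that basis set under another functional and returns a barrier in electronic energy above the reactant at its lowest located minimum at M06-2X/6-31G(d)//B3LYP-D3(BJ)/def2-SVP in the gas phase that comes to 1.7 kcal/mol. The third single point, on the basis set of the optimisation, comes out with a barrier in electronic energy above the reactant at its lowest located minimum at PBE0-D3(BJ)/def2-SVP//B3LYP-D3(BJ)/def2-SVP in the gas phase that comes to 1.2 kcal/mol.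

Now the two sides of the step. The ring closure has a reaction energy in electronic energy between the separate, relaxed molecules of the two sides at B3LYP-D3(BJ)/def2-SVP in the gas phase that comes to -53.6 kcal/mol. The single point in the same order of levels yields a reaction energy in electronic energy between the separate, relaxed molecules of the two sides at B3LYP/6-31G(d)//B3LYP-D3(BJ)/def2-SVP in the gas phase that comes to -51.6 kcal/mol. The next one returns a reaction energy in electronic energy between the separate, relaxed molecules of the two sides at M06-2X/6-31G(d)//B3LYP-D3(BJ)/def2-SVP in the gas phase that comes to -61.7 kcal/mol. The third comes out with a reaction energy in electronic energy between the separate, relaxed molecules of the two sides at PBE0-D3(BJ)/def2-SVP//B3LYP-D3(BJ)/def2-SVP in the gas phase that comes to -60.1 kcal/mol.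

What shift does each of the two remaining functionals make to the barrier of this ring closure? Set against B3LYP-D3(BJ)/def2-SVP, M06-2X/6-31G(d)//B3LYP-D3(BJ)/def2-SVP moves the barrier, counted from the reactant at its lowest located minimum, by 0.4 kcal/mol, which counts as about the same, both in electronic energy in the gas phase. For the last of the single points, set against B3LYP-D3(BJ)/def2-SVP, PBE0-D3(BJ)/def2-SVP//B3LYP-D3(BJ)/def2-SVP moves the barrier, counted from the reactant at its lowest located minimum, by 0.1 kcal/mol, which counts as about the same, both in electronic energy in the gas phase.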